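Exam question: for the step `CO[C:3]1=[CH:6][CH:8]=[CH:1]C1.COC(=O)C[CH:7]=[O:5]>>COC(=O)C[C@H:7]1[C@@:3]2(OC)C[C@H:1]([CH:8]=[CH:6]2)[O:5]1`, how high is the barrier at each level of theory applied to a single set of optimised structures, and how large is the shift from the level at which those structures were found?

The ring in which the bonds change exists at the saddle point and holds six reacting atoms: C3, C6, C8, C1, O5 and C7; the transition state is exo. The step drawn here, read from left to right, is a hetero-Diels-Alder reaction of a diene with a heterodienophile.

The answer starts from the drawn structures. The diene `CO[C:3]1=[CH:6][CH:8]=[CH:1]C1` is a five-membered ring with a methoxy group on C3, and its two double bonds are C3-C6 and C8-C1. The heterodienophile `COC(=O)C[CH:7]=[O:5]` has the double bond C7-O5 at the end of a chain that also carries the ester group. Two bonds form, C3-C7 and C1-O5. C6-C8 rises to a double bond. C3-C6 drops to a single bond, and C8-C1 drops to a single bond. C7-O5 also drops to a single bond.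

The saddle point and the minima on both sides were optimised at B3LYP-D3(BJ)/def2-SVP, and every other level is a single point on those geometries. Two questions are open. How high is the barrier at the level of the geometries? What shift does each single-point level bring?

Unless something else is named, an energy here is an electronic energy at B3LYP-D3(BJ)/def2-SVP in the gas phase and a barrier is counted from the separated molecules. For the level of the geometries, the calculation finds a barrier that comes to 16.3 kcal/mol above the separated molecules, in electronic energy at B3LYP-D3(BJ)/def2-SVP in the gas phase. The two sides of the equation are separated by a reaction energy that comes to -7.8 kcal/mol between the separate, relaxed molecules of the two sides, in electronic energy at B3LYP-D3(BJ)/def2-SVP in the gas phase.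

The first single-point level keeps the basis set of the geometries and takes another functional. Here the step has a barrier that comes to 19.4 kcal/mol above the separated molecules, in electronic energy at ωB97X-D/def2-SVP//B3LYP-D3(BJ)/def2-SVP in the gas phase. Its two sides are separated by a reaction energy that comes to -12.2 kcal/mol between the separate, relaxed molecules of the two sides, in electronic energy at ωB97X-D/def2-SVP//B3LYP-D3(BJ)/def2-SVP in the gas phase. From B3LYP-D3(BJ)/def2-SVP to ωB97X-D/def2-SVP//B3LYP-D3(BJ)/def2-SVP the barrier, counted from the separated molecules, rises by 3.1 kcal/mol; both barriers are in electronic energy in the gas phase.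

The next level keeps that second functional and takes another basis set. The step now shows a barrier that comes to 24.1 kcal/mol above the separated molecules, in electronic energy at ωB97X-D/def2-TZVP//B3LYP-D3(BJ)/def2-SVP in the gas phase. For the two sides, the calculation has a reaction energy that comes to -6.2 kcal/mol between the separate, relaxed molecules of the two sides, in electronic energy at ωB97X-D/def2-TZVP//B3LYP-D3(BJ)/def2-SVP in the gas phase. From B3LYP-D3(BJ)/def2-SVP to ωB97X-D/def2-TZVP//B3LYP-D3(BJ)/def2-SVP the barrier, counted from the separated molecules, rises by 7.8 kcal/mol; both barriers are in electronic energy in the gas phase.

The remaining level pairs the same functional with a third basis set. The step there has a barrier that comes to 22.1 kcal/mol above the separated molecules, in electronic energy at ωB97X-D/6-311+G(d,p)//B3LYP-D3(BJ)/def2-SVP in the gas phase. Its two sides are separated by a reaction energy that comes to -7.7 kcal/mol between the separate, relaxed molecules of the two sides, in electronic energy at ωB97X-D/6-311+G(d,p)//B3LYP-D3(BJ)/def2-SVP in the gas phase. From B3LYP-D3(BJ)/def2-SVP to ωB97X-D/6-311+G(d,p)//B3LYP-D3(BJ)/def2-SVP the barrier, counted from the separated molecules, rises by 5.8 kcal/mol; both barriers are in electronic energy in the gas phase.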